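What stands at the reactant end of the path, before any bond has started to change? The species there is `C[C@H](CC#N)[CH:1]=[O+:5][BH3-:7]`, and the path ends at `C[C@H](CC#N)[CH2:1][O:5][BH2:7]`. The step drawn here, read from left to right, is a hydride shift from boron to carbon in the Lewis adduct of a borane and a carbonyl compound.

How are the atoms joined at this starting end? B7 carries three hydrogens, H7 among them, and its fourth bond goes to O5. O5 has two partners: B7 by a single bond and C1 by a double bond. As drawn, O5 bears a formal plus charge and B7 a formal minus charge. The adduct as a whole is neutral.

What sits on the carbon that receives the hydrogen? C1 carries one hydrogen of its own, and its remaining neighbour is a carbon that is a stereocentre. That neighbouring carbon bears a methyl group, a hydrogen and a methylene group, and the methylene group is joined to the cyano group.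

Which bonds change as drawn? H7-C1 forms and B7-H7 breaks, with H7 leaving boron and ending on carbon. One bond forms and one breaks. C1-O5 drops to a single bond. B7-O5 is drawn as a single bond at both ends of the path.

What does the product end look like, atom by atom? C1 carries two hydrogens, the former H7 and the one it started with, and is now a methylene carbon bonded to O5. O5 has two single bonds, one to C1 and one to B7, and no formal charge. B7 carries two hydrogens and O5, and it has no formal charge either.

What stays as it was? The stereocentre next to C1, its methyl group, the methylene group and the cyano group stand alike in both structures. O5 links C1 and B7 at both ends of the path.

A bond's progress is the share made of its change in Wiberg bond order from end to end of the path; the energies, electronic, in the gas phase, at B3LYP-D3(BJ)/def2-SVP, count from the minimum at the reactant end of the path. 14.1 kcal/mol up to the saddle point, -39.4 kcal/mol from end to end of the path. The saddle point has H7-C1 at 2.12 Å (bond order 0.05) and B7-H7 at 1.24 Å (bond order 0.89).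

There the two forming and breaking bonds have come 5% of their way on the mean; in its class, 238 steps computed alike, the median is 9% and eight of ten lie between 5% and 13%: this step lies at the lower edge of that span, within a point of its end. These steps split at their median reaction energy, -37.7 kcal/mol: the more downhill half has its saddle points at a median of 11%, the other half at 8%: 3 points apart, the more downhill half the further along, but step by step the tie is weak (a correlation of -0.25 between reaction energy and progress; short of -0.50): in this class the two halves do not part clearly; this step is of the more downhill half. Taken class by class, 167 classes computed alike: the classes' saddle points lie at a median of 26% in the third with the most downhill median reaction energies (-107.9 kcal/mol to -35.0 kcal/mol), 39% in the middle third, 51% in the third at the uphill end (-7.8 kcal/mol to +38.4 kcal/mol); this step's class, at -37.7 kcal/mol, belongs to the first third; for related steps textbooks know this direction, the more downhill the earlier the saddle point, as the Hammond postulate; inside this step's own class, as said, the halves do not show it. Eight of ten or more of the steps of this step's class keep within 4 points of its median; allow for as much on a next step of the class.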